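`CC([CH3:8])[C@@H:4]1[C@H](C)[O:5]1`

You have four bonds to watch here, C8-C4, O5-H8, C8-H8 and C4-O5, in the step `CC([CH3:8])[C@@H:4]1[C@H](C)[O:5]1>>C[C@H]([OH:5])[C@H:4]1[C@H](C)[CH2:8]1`. What changes in this step is this: a carbon-carbon bond forms, a hydrogen-oxygen bond forms, a carbon-hydrogen bond breaks and a carbon-oxygen bond breaks; the class of this step holds steps that start from one molecule, taken from two public data sets and computed anew, that share one pattern of such changes with it. The class takes in which changing bonds share an atom and leaves out all else in a structure; in size the members go up to 10 non-hydrogen atoms.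

What are you looking at in the reactant `CC([CH3:8])[C@H:4]1[O:5][C@H]1C`? It is an epoxide: a three-membered ring of C4, O5 and a second carbon, which carries a methyl group and a hydrogen. C4 bears a hydrogen and an isopropyl group. Where is C8? It is one of the two methyl carbons of that isopropyl group, and H8 is one of its three hydrogens. O5 has the two ring carbons as neighbours and bears no hydrogen.

What happens at these atoms? The C8-H8 bond breaks and the O5-H8 bond forms; the C4-O5 bond breaks and the C8-C4 bond forms. At the saddle point C8, H8, O5 and C4 make up a ring of four atoms.

And what is new in the product `C[C@H]([OH:5])[C@@H:4]1[CH2:8][C@H]1C`? It has a cyclopropane ring of C4, C8 and the old isopropyl central carbon, with C8 now a ring methylene, and O5 is a hydroxyl group carrying the former H8.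

Both barriers are electronic energies in the gas phase, counted from the minimum at the reactant end of the path, on geometries from B3LYP-D3(BJ)/def2-SVP. 70.6 kcal/mol at B3LYP/def2-SVP, 69.6 kcal/mol at B3LYP-D3(BJ)/def2-SVP: this step's barrier moves by -1.0 kcal/mol between the two. Of its class 37 steps are computed alike: for them that move has a median of -0.8 kcal/mol, and eight of ten lie between -1.6 kcal/mol and -0.3 kcal/mol: this step lies inside that span. For a next step of this class computed alike, add the class's median to its barrier at B3LYP/def2-SVP and allow 0.8 kcal/mol either way for the barrier at B3LYP-D3(BJ)/def2-SVP: of the steps counted, eight of ten or more bear that out. This step's own barriers, 70.6 kcal/mol at B3LYP/def2-SVP and 69.6 kcal/mol at B3LYP-D3(BJ)/def2-SVP, differ by 1.0 kcal/mol; once the median is added the distance is 0.2 kcal/mol (the sum: 69.8 kcal/mol): within the allowance. The 37 steps counted include this step.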